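`C[c:4]1[n:3][n:1][cH:5][n:6][n:9]1.CO/[CH:8]=[CH:2]/[N+](=O)[O-]>>CO[C@H:8]1[C@H:5]2[N:1]=[N:3][C@:4](C)([N:9]=[N:6]2)[C@@H:2]1[N+](=O)[O-]`

`C[c:4]1[n:3][n:1][cH:5][n:6][n:9]1.CC/[CH:8]=[CH:2]/[N+](=O)[O-]>>CC[C@@H:8]1[C@H:5]2[N:1]=[N:3][C@:4](C)([N:9]=[N:6]2)[C@H:2]1[N+](=O)[O-]`

Each of the two reactions drawn here, read from left to right, is a Diels-Alder reaction of an azine with an alkene or allene.

Same in the methoxy member and the ethyl member: the azine, a six-membered ring of four nitrogens and two carbons, with a methyl group on one ring carbon and a hydrogen on the other. Going around the ring the labels run C4, N3, N1, C5, N6, N9, and the methyl group stands on C4. The partner in each case is an alkene with a trans double bond C2-C8, and C2 carries a nitro group. Two bonds form in each reaction: C4-C2 and C5-C8. C2-C8 drops to a single bond, and so do C4-N3, C4-N9, N1-C5 and N6-C5, while N3-N1 and N9-N6 each rise to a double bond. The one group that is changed stands directly on C8, an atom of the new bond C5-C8: methoxy, bound through its oxygen, in the methoxy member, and ethyl, bound through its methylene carbon, in the ethyl member. Each product is a bicyclic ring system with C4 and C5 as bridgeheads, linked by three two-atom bridges: N3-N1, N9-N6 and C2-C8.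

The kind of energy and the level stay the same throughout: electronic energy, at B3LYP-D3(BJ)/def2-SVP; a gap is called only where it is larger than 1.0 kcal/mol; the energies in both media rest on the geometries optimised in the gas phase; a barrier means, for both members, the height above the separated molecules.

The barriers in the gas phase are 16.7 kcal/mol for the methoxy member and 12.5 kcal/mol for the ethyl member: the two lie 4.2 kcal/mol apart, and the ethyl member has the lower barrier.

For the methoxy member the barrier in a conductor-like polarizable continuum model of acetonitrile is 18.7 kcal/mol, for the ethyl member it is 13.4 kcal/mol; the gap is 5.3 kcal/mol, and the lower barrier is the ethyl member's.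

The barriers move by +2.0 kcal/mol for the methoxy member and by +0.9 kcal/mol for the ethyl member between the gas phase and the conductor-like model of acetonitrile; the gap, the ethyl member's barrier less the methoxy member's, goes from -4.2 kcal/mol to -5.3 kcal/mol: a move of 1.1 kcal/mol.

For the 406 pairs counted in this class, which 314 reactions make up, a barrier's move has a median size of 1.1 kcal/mol, a gap's move one of 0.7 kcal/mol, and eight of ten gaps move by no more than 1.4 kcal/mol; the order that is called in the gas phase, in 254 pairs, stands in the conductor-like model of acetonitrile in 192, is turned round in 5 and is too close to call in 57; the count takes in this pair too.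

With a further pair of the class in view, the gap in the conductor-like model of acetonitrile is estimated as the gap in the gas phase, plus or minus 1.4 kcal/mol in eight cases of ten; against a gap's 0.7 kcal/mol, a barrier's own median move is 1.1 kcal/mol: more, but not twice as much; the 1.4 kcal/mol comes from the spread of the gaps' moves and says nothing of the error of the continuum model.

With 1.1 kcal/mol, the move of this pair's gap lies within the allowance of 1.4 kcal/mol; the order of the two holds, with the ethyl member the lower in the gas phase as in the conductor-like model of acetonitrile.

How often such an estimate holds was counted on some computed cases of the class; for further cases it may hold less often.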